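At the reactant end of the path, the two molecules stand as drawn on the left of this reaction: `FC(F)(F)[C:6]#[N+:1][O-:8].C[C:2](C)=[CH:9]C(=O)C(F)(F)F>>C[C:2]1(C)[C:6](C(F)(F)F)=[N:1][O:8][C@H:9]1C(=O)C(F)(F)F`. In the left-hand molecule, C6 carries a trifluoromethyl group and is triple-bonded to N1. N1 bears a formal plus charge and is joined to O8, which bears a formal minus charge. In the other molecule, C2 carries two methyl groups and is double-bonded to C9, and C9 carries a hydrogen and a carbonyl group with a trifluoromethyl group on it. As drawn, from left to right, this step is a 1,3-dipolar cycloaddition of a nitrile oxide to an alkene.

On the right of the arrow, C6 is bonded to C2 and O8 to C9, so a ring of five atoms closes: C2, C6, N1, O8 and C9. Two bonds form, C6-C2 and O8-C9. C2-C9 drops to a single bond. C6-N1 is drawn triple on the left and double on the right. C2 keeps its two methyl groups, and C9 keeps its carbonyl group and becomes a stereocentre.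

Energies are given in electronic energy at B3LYP-D3(BJ)/def2-SVP in the gas phase and a barrier is counted from the complex of the two partners, unless something else is named. Charges are IAO charges and bond orders are Wiberg bond orders in the IAO basis. The atoms to watch are C6 with C2 and O8 with C9. 4% of the way along the stretch of the path in which the bonds change, the electronic energy at B3LYP-D3(BJ)/def2-SVP in the gas phase lies 10.1 kcal/mol above the complex of the two partners; C6-C2 measures 2.48 Å (bond order 0.08), O8-C9 measures 2.63 Å (0.04).

How high is the transition state? The calculation finds a barrier of 15.6 kcal/mol at B3LYP-D3(BJ)/def2-SVP in the gas phase, in electronic energy, above the complex of the two partners. Beside it stands a barrier of 18.8 kcal/mol at ωB97M-V/def2-TZVP//B3LYP-D3(BJ)/def2-SVP in the gas phase, in electronic energy, above the complex of the two partners. The path runs in one stage.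

Where does the transition state lie along the path? The transition state lies at 31% of the stretch of the path in which the bonds change. Early or late is judged here by the bond orders: on average the two forming bonds have come 28% of their way at the transition state (early under 40%, late over 60%), which makes it early; the place on the way, in per cent of the stretch, is a second measure. At the transition state the reacting atoms form a ring of five atoms. The non-reacting carbonyl group on C9 is s-cis there, with its oxygen on the same side of its bond to C9 as the double bond C2-C9.

Do C6-C2 and O8-C9 change together or one after the other? Along the path O8-C9 lags behind C6-C2. C6-C2 is further along than O8-C9 at the transition state.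

At which place in the stretch does each of the two bonds reach its midpoint? In the calculation, C6-C2 is half changed at 40% of the stretch of the path in which the bonds change, and O8-C9 is half changed at 59% of that stretch.

Now look again at C6-C2 and O8-C9. 96% of the way along the stretch of the path in which the bonds change, the electronic energy at B3LYP-D3(BJ)/def2-SVP in the gas phase lies 21.4 kcal/mol below the complex of the two partners; C6-C2 measures 1.56 Å (bond order 0.94), O8-C9 measures 1.63 Å (0.82). The point at 96% of that stretch is not the path's end: its energy stands 9.7 kcal/mol above the minimum at the product end of the path. The whole step has a -31.1 kcal/mol reaction energy at B3LYP-D3(BJ)/def2-SVP in the gas phase, in electronic energy, between the minima at the two ends of the path. On the same geometries the more reliable ωB97M-V/def2-TZVP gives this step a reaction energy of -41.9 kcal/mol.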